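In the reaction `C=[C:9](C)[N:2](N)[C:7](=O)[O:3]C>>C=[C:9](C)[O:3]C.N[N:2]=[C:7]=O`, the reactant holds a chain of four reacting atoms, C9, N2, C7 and O3, and each of them bears a group outside that chain: a methylene end and a methyl group on C9, an amino group on N2, a carbonyl oxygen on C7, a methyl group on O3. A carbon-oxygen bond forms, a carbon-nitrogen bond breaks, a carbon-oxygen bond breaks and a carbon-nitrogen single bond becomes a double bond: this step and the other members of its class, steps that start from one molecule, taken from two public data sets and computed anew, share this pattern of bonds. The sorting looks at the changing bonds and at which of them share an atom, at nothing beyond in the molecule; the members hold up to 10 non-hydrogen atoms. The reactant is a carbamate whose nitrogen N2 has three single bonds, to C9, to C7 and to the amino nitrogen. C9 is an alkene carbon, with its double bond running to the methylene end, and C7 is a carbonyl carbon joined to both N2 and O3. One molecule gives two in this step. Between the labelled atoms, C9-O3 forms, N2-C9 breaks, C7-O3 breaks and N2-C7 rises to a double bond. At the saddle point the reacting atoms C9, N2, C7 and O3 form a ring of four atoms. The product `C=[C:9](C)[O:3]C` is an enol ether, in which C9 now bears the methoxy oxygen O3. The product `N[N:2]=[C:7]=O` is an isocyanate, in which N2 bears the amino group and a double bond to C7, and C7 bears a second double bond to its oxygen. B3LYP-D3(BJ)/def2-SVP for energies, geometries and harmonic frequencies alike, an ideal gas at 298.15 K and 1 atm; in this class one molecule passes through the saddle point, and barriers count from the minimum at the reactant end of the path. To the electronic barrier are added the changes in zero-point energy and thermal enthalpy and the entropy term, which is minus the temperature times the change in entropy. This step's barrier goes from 78.5 kcal/mol in electronic energy to 76.2 kcal/mol in free energy: by -2.3 kcal/mol. -2.9 kcal/mol is the median correction over 134 of the class's steps, and -4.4 kcal/mol to -1.5 kcal/mol holds four in five of them; the step told here lies inside that range. Taking 2.9 kcal/mol off the electronic barrier of each of these steps gave the one in free energy to within 1.5 kcal/mol in at least four cases in five: the margin to keep. The rule's answer for this step is 75.6 kcal/mol, the calculated barrier 76.2 kcal/mol; they part by 0.6 kcal/mol: inside the margin.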